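How far along its path does the saddle point of this step lie, and where does that stand among the steps of its class?

Read off `C[Si](C)(C)[N:6]=[N+:9]=[N-:4].CC[C:1]#[CH:8]>>CC[c:1]1[n:6]([Si](C)(C)C)[n:9][n:4][cH:8]1`, the groups at the reacting atoms are these: a trimethylsilyl group sits on N6, an ethyl group sits on C1, and one hydrogen sits on C8. N4 carries no substituent, and N9 carries none either. In the azide the chain of three nitrogens runs from N6 through N9 to N4, with a formal positive charge on N9 and a formal negative charge on N4. The step drawn here, read from left to right, is a 1,3-dipolar cycloaddition of an azide to an alkyne.

The alkyne is terminal: C8 is the carbon at its end, and C1 is the inner carbon, joined to the methylene of the ethyl group. Two bonds form in this step, N6-C1 and N4-C8. N6-C1 joins the nitrogen that bears silicon to the carbon that bears the ethyl group, and N4-C8 joins the terminal nitrogen to the carbon that bears the hydrogen. The three bonds already present between the reacting atoms, N6-N9, N9-N4 and C1-C8, all remain, and each ends with a reduced bond order. The triple bond of the alkyne becomes a bond of the new ring. The product is a ring of five atoms, holding C1, C8, N4, N9 and N6. In that ring N6 lies between C1 and N9, and C1 lies between N6 and C8, so the trimethylsilyl group and the ethyl group stand on neighbouring ring atoms. C8 keeps its hydrogen, and the product as drawn carries no formal charges. At the saddle point the reacting atoms form a ring of five atoms: C1, N6, N9, N4 and C8.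

Energies are electronic, at B3LYP-D3(BJ)/def2-SVP in the gas phase, counted from the complex of the two partners; how far a bond has come means the share made of its change in Wiberg bond order between the path's two ends. The barrier comes to 22.6 kcal/mol, the reaction energy to -60.7 kcal/mol. At the saddle point N6-C1 measures 2.22 Å (bond order 0.29) and N4-C8 measures 2.09 Å (bond order 0.35). On the mean the two forming bonds have come 24% of their way at the saddle point; the 145 steps of its class computed alike show a median of 22%, eight of ten between 21% and 24%: this step lies at the upper edge of that span, within a point of its end. Up to a reaction energy of -66.6 kcal/mol, their median, these steps make up the more downhill half, with saddle points at a median of 21%; the other half at 22%: within a point of each other: in this class the two halves do not part; this step is of the less downhill half. Three classes computed alike, in the order of their median reaction energies, each with that median and with the median of how far the bonds have come at its saddle points: this step's own class, 145 steps: -66.6 kcal/mol, 22%; 97 steps of the kind a transfer of two hydrogens from an amine borane to a carbonyl group: -15.3 kcal/mol, 38%; 49 steps of the kind a loss of carbon monoxide from a pyrrole-2,3-dione to an imidoylketene: +39.7 kcal/mol, 75%. On a next step of this step's class allow for 2 points to either side of the class's median: eight of ten or more of its steps lie within that. At the more reliable ωB97M-V/def2-TZVP the median reaction energy for the loss of carbon monoxide from a pyrrole-2,3-dione to an imidoylketene would be about +31 kcal/mol in place of +39.7 kcal/mol.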